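The reactant end of the path holds two partners, the carbonyl oxide `[CH2:7]=[O+:9][O-:6]` and the alcohol `Clc1cccc(CCCC[OH:2])c1`. In the carbonyl oxide, C7 is double-bonded to O9, which bears the positive formal charge, and O6, bonded to O9, bears the negative one. In the alcohol, a chain of four methylene groups links O2, the oxygen that holds H2, to a benzene ring with a chlorine atom in the meta position. The reaction as drawn is `[CH2:7]=[O+:9][O-:6].Clc1cccc(CCCC[OH:2])c1>>Clc1cccc(CCCC[O:2][CH2:7][O:9][OH:6])c1`. As drawn, from left to right, this step is an addition of the O-H bond of a single water or alcohol molecule across a carbonyl oxide, computed in the gas phase. Two bonds form, C7-O2 and O6-H2, and one breaks, O2-H2. H2 passes from O2 to O6, while C7 gains O2 as a new partner. C7-O9 drops to a single bond, with C7 between O2 and O9 and the former H2 on O6 in the drawn product. The benzene ring, the chlorine atom and the chain appear unchanged on both sides of the drawing.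

Energies are given in electronic energy at B3LYP-D3(BJ)/def2-SVP in the gas phase and a barrier is counted from the complex of the two partners, unless something else is named. The bond orders are of Wiberg's kind, in the IAO basis and the charges are IAO charges. Attention goes to C7 and O2, and to H2 between O2 and O6. At 25% of the stretch of the path in which the bonds change, the electronic energy at B3LYP-D3(BJ)/def2-SVP in the gas phase is 5.1 kcal/mol above the complex of the two partners, with C7-O2 at 2.12 Å (bond order 0.26), O6-H2 at 1.61 Å (0.18), O2-H2 at 1.02 Å (0.69). Where does the transition state lie on that stretch? The transition state lies at 30% of the stretch of the path in which the bonds change. How high does it stand? The calculation gives a 5.2 kcal/mol barrier in electronic energy above the complex of the two partners at B3LYP-D3(BJ)/def2-SVP in the gas phase, beside a 3.1 kcal/mol barrier in electronic energy above the complex of the two partners at ωB97M-V/def2-TZVP//B3LYP-D3(BJ)/def2-SVP in the gas phase. How far have the three forming and breaking bonds come at that point? Early or late is judged here by the bond orders: on average the three forming and breaking bonds have come 19% of their way at the transition state (early under 40%, late over 60%), which makes it early; the place on the way, in per cent of the stretch, is a second measure. Which of the two new bonds has come further at the transition state? C7-O2 is further along than O6-H2 at the transition state. How does the breaking bond O2-H2 stand against each new bond there? C7-O2 is further along than O2-H2 at the transition state, and O6-H2 and O2-H2 are about equally far along at the transition state.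

The same four atoms, C7, O2, O6 and H2, are the ones to read next. At 50% of the stretch of the path in which the bonds change, the electronic energy at B3LYP-D3(BJ)/def2-SVP in the gas phase is 0.4 kcal/mol below the complex of the two partners, with C7-O2 at 1.88 Å (bond order 0.58), O6-H2 at 1.18 Å (0.53), O2-H2 at 1.31 Å (0.35). The point at 50% of that stretch is not the path's end: its energy stands 40.1 kcal/mol above the minimum at the product end of the path. The step has a reaction energy that comes to -40.5 kcal/mol in electronic energy between the minima at the two ends of the path at B3LYP-D3(BJ)/def2-SVP in the gas phase. Do the two bonds at H2 change together or one after the other? Along the path O6-H2 and O2-H2 change together. O6-H2 has made half of its change by 48% of the stretch of the path in which the bonds change, and O2-H2 has made half of its change by 49% of that stretch. For the new bond at C7, C7-O2 has made half of its change by 46% of that stretch. Along the path the bonds change in one stage.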